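In `C1C[N+:3]([O-:7])=[CH:9]C1.C[N:1]=[CH2:6]>>C[N:1]1[C@H:9]2CCC[N:3]2[O:7][CH2:6]1`, two bonds have to be made, C9-N1 and O7-C6, and none has to be broken. As drawn, from left to right, this step is a 1,3-dipolar cycloaddition of a nitrone to an imine. The nitrone is a ring of five atoms: N3, C9 and three methylene carbons. N3 carries a formal positive charge and bears O7, which carries a formal negative charge. C9 is double-bonded to N3 and bears one hydrogen. In the imine, N1 carries a methyl group and is double-bonded to C6, a methylene end. C9 bonds to N1 and O7 bonds to C6, and C9-N3 and N1-C6 each drop to a single bond. At the saddle point the reacting atoms form a ring of five atoms, and the arrangement is exo. The neutral product has a new ring through N1, C9, N3, O7 and C6, fused to the old ring at C9-N3, and C9 is a stereocentre. Measured from the separated molecules, the two barriers share one level, B3LYP-D3(BJ)/def2-SVP in the gas phase, which also gave geometries and harmonic frequencies; in this class two molecules meet at the saddle point. At absolute zero the vibrations still hold energy, the zero-point energy; its change up to the saddle point corrects the electronic barrier. This step's barrier is 7.8 kcal/mol in electronic energy and 9.9 kcal/mol with zero-point energy: a correction of +2.1 kcal/mol. In the 64 steps counted for this class the median correction is +2.0 kcal/mol, four in five from +1.6 kcal/mol to +2.2 kcal/mol; this step's correction lies inside that range. With only the electronic barrier of a further step in hand: add 2.0 kcal/mol, keep 0.4 kcal/mol as margin; at least four of five counted steps lay inside. Tried on this step: 7.8 kcal/mol and 2.0 kcal/mol add up to 9.8 kcal/mol; the calculation gives 9.9 kcal/mol: 0.1 kcal/mol off, inside the margin.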